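The methyl member is drawn as `C/[CH:6]=[CH:7]/[CH2:5][SiH:1](C)C>>C[C@@H:6]([CH:7]=[CH2:5])[SiH:1](C)C`, the 3-nitrophenyl member as `C[SiH:1](C)[CH2:5]/[CH:7]=[CH:6]/c1cccc([N+](=O)[O-])c1>>C[SiH:1](C)[C@H:6](c1cccc([N+](=O)[O-])c1)[CH:7]=[CH2:5]`. Read from left to right, both reactions drawn here are of one class: each is a 1,3-silyl shift of an allylsilane.

One group separates the two structures: on C6 the methyl member carries a methyl group, and the 3-nitrophenyl member carries a 3-nitrophenyl group, a benzene ring bonded to C6 through one ring carbon, with a nitro group meta to that carbon. The rest of the drawing is common to both. Each reactant has its silicon, Si1, on the methylene carbon C5. Si1 bears two methyl groups and one hydrogen. C5 is bonded to C7, and C7 is joined by a double bond to C6, with C5 and the group on C6 trans across it. In the same step the Si1-C6 bond forms and the Si1-C5 bond breaks. The silicon ends on the opposite end of the three-carbon chain. Along that chain, C5-C7 rises to a double bond and C7-C6 drops to a single bond. The changed group sits on a reacting atom itself: C6 is the carbon that gains the bond to Si1. Each product has a terminal vinyl group made of C7 and C5. Its C6 is a stereocentre, drawn as one enantiomer, bearing one hydrogen, the silyl group, C7 and the group that differs.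

Gaps of 1.0 kcal/mol or less are left uncalled; either member's barrier starts from the reactant at its lowest located minimum; all barriers here are electronic energies from one level, B3LYP-D3(BJ)/def2-SVP; each structure is the one optimised in the gas phase, with the solvent model added by a single-point calculation. In the gas phase one finds a barrier of 51.4 kcal/mol for the methyl member and of 46.9 kcal/mol for the 3-nitrophenyl member, a gap of 4.5 kcal/mol with the 3-nitrophenyl member as the lower. For the methyl member the barrier in a conductor-like polarizable continuum model of toluene is 51.0 kcal/mol, for the 3-nitrophenyl member it is 46.2 kcal/mol: the two lie 4.8 kcal/mol apart, and the 3-nitrophenyl member has the lower barrier. Going from the gas phase to the conductor-like model of toluene, the barrier of the methyl member moves by -0.4 kcal/mol, that of the 3-nitrophenyl member by -0.7 kcal/mol; taken as the 3-nitrophenyl member's barrier less the methyl member's, the gap is -4.5 kcal/mol in the gas phase and -4.8 kcal/mol in the conductor-like model of toluene, a move of 0.3 kcal/mol. Among 245 counted pairs that 186 reactions of the class form, the same change of medium moves a barrier by 0.6 kcal/mol in the median and a pair's gap by 0.2 kcal/mol, sizes without sign; eight of ten gaps move by 0.5 kcal/mol or less; counted over the 158 pairs whose gap is called in the gas phase: the same order in the conductor-like model of toluene in 154, the other order in none, too close to call in 4; the count takes in this pair too. When a further pair of the class is taken up, the gap in the gas phase carries over to the conductor-like model of toluene as it is, within 0.5 kcal/mol in eight cases of ten; a barrier by itself moves by 0.6 kcal/mol in the median, at least twice as far as a gap (0.2 kcal/mol); these numbers are on the change of medium alone, not on how true the continuum model is. For this pair the gap's move is 0.3 kcal/mol: within the 0.5 kcal/mol that covers eight cases of ten; and the order stands: the lower barrier is the 3-nitrophenyl member's in the gas phase and in the conductor-like model of toluene.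

How often such an estimate holds was counted on some computed cases of the class; for further cases it may hold less often.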